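Let's start with what you can read straight off the drawing. Here is the ring, `CO[c:3]1[cH:4][cH:5]o[cH:8]1`, and here is the aldehyde, `FC[CH:6]=[O:1]`. What sits on the ring? A methoxy group sits on C3, and C3 is bonded to C4 and C8. C5 and C8 both stand next to the ring oxygen, at the two ends of the carbon chain C5, C4, C3, C8. And the aldehyde? C6 carries a fluoromethyl group and a hydrogen, and it is double-bonded to O1.

What can happen when the two meet? The carbonyl can add across C5 and C8 in two ways, and each way forms two bonds. Here is one way, `CO[c:3]1[cH:4][cH:5]o[cH:8]1.FC[CH:6]=[O:1]>>CO[C:3]1=[CH:4][C@@H:5]2O[C@H:8]1[O:1][C@@H:6]2CF`: C5-C6 forms and C8-O1 forms, and these are the para paths. Here is the other, `CO[c:3]1[cH:4][cH:5]o[cH:8]1.FC[CH:6]=[O:1]>>CO[C:3]1=[CH:4][C@@H:5]2O[C@H:8]1[C@H:6](CF)[O:1]2`: C8-C6 forms and C5-O1 forms, and these are the meta paths. Each way comes as an endo path and an exo path with the same bonds, and you get four names: endo para, endo meta, exo meta and exo para. On all four, the reacting atoms form a ring of six atoms at the transition state.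

What did a blind forecaster make of this? The forecaster reasoned that the methoxy group would push electron density most strongly onto C8. It thought that C6 would be the electrophilic end of the aldehyde. The forecaster expected that C8 would bond to C6 and that O1 would close onto C5. The forecaster argued that both meta paths should lie below both para paths. It reasoned that the para paths would force C8 onto the oxygen end and that this mismatch should raise the barrier. The forecaster judged that the endo arrangement would carry a cost with the fluoromethyl group over the furan ring. It expected that exo would lie below endo within each pair. The forecaster reasoned that the choice of meta or para would outweigh the choice of exo or endo.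

Now the energies. Unless the sentence names something else, read every energy as electronic energy at ωB97M-V/def2-TZVP on geometries from B3LYP-D3(BJ)/def2-SVP in the gas phase and every barrier as measured from the separated molecules. The blind forecast that the barriers would rise in the order the exo meta path, the endo meta path, the exo para path and the endo para path holds as far as the calculation tells them apart: in rising order of the barrier in electronic energy above the separated molecules at ωB97M-V/def2-TZVP//B3LYP-D3(BJ)/def2-SVP in the gas phase: the exo meta path, 15.2 kcal/mol, and the endo meta path, 15.9 kcal/mol, about the same; the endo para path, 20.7 kcal/mol, and the exo para path, 20.9 kcal/mol, about the same.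

Now walk each path to its saddle point. The bond orders are of Wiberg's kind, in the IAO basis, at B3LYP-D3(BJ)/def2-SVP. Take the endo para path: its transition state has lengths of 1.84 Å for C5-C6 and 2.04 Å for C8-O1 at the transition state of the endo para path. There, C5-C6 has covered 65% of the way to its product bond order, and C8-O1 has covered 39% of the way to its product bond order. Turn to the endo meta path, whose transition state has lengths of 1.82 Å for C8-C6 and 2.05 Å for C5-O1 at the transition state of the endo meta path. There, C8-C6 has covered 67% of the way to its product bond order, and C5-O1 has covered 38% of the way to its product bond order. On the exo meta path, the transition state shows lengths of 1.81 Å for C8-C6 and 2.12 Å for C5-O1 at the transition state of the exo meta path. There, C8-C6 has covered 66% of the way to its product bond order, and C5-O1 has covered 34% of the way to its product bond order. And the exo para path? Its transition state has lengths of 1.84 Å for C5-C6 and 2.06 Å for C8-O1 at the transition state of the exo para path. There, C5-C6 has covered 64% of the way to its product bond order, and C8-O1 has covered 38% of the way to its product bond order.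

How do the two meta paths stand against each other? The barrier in electronic energy above the separated molecules at ωB97M-V/def2-TZVP//B3LYP-D3(BJ)/def2-SVP in the gas phase of the endo meta path and that of the exo meta path lie 0.7 kcal/mol apart, which counts as about the same. The exo meta path and the endo meta path lie too close to name a winner. And how do the meta paths stand against the para paths? The barrier in electronic energy above the separated molecules at ωB97M-V/def2-TZVP//B3LYP-D3(BJ)/def2-SVP in the gas phase of the exo meta path lies 5.7 kcal/mol below that of the exo para path. Set the endo para path beside the exo meta path: the barrier in electronic energy above the separated molecules at ωB97M-V/def2-TZVP//B3LYP-D3(BJ)/def2-SVP in the gas phase of the endo para path lies 5.5 kcal/mol above that of the exo meta path. Across the four paths, the calculation shows a range of 5.7 kcal/mol between the lowest and the highest value of the barrier in electronic energy above the separated molecules at ωB97M-V/def2-TZVP//B3LYP-D3(BJ)/def2-SVP in the gas phase in the series.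

Where on the path do the saddle points sit? The transition state is central in all four paths. Which of the two new bonds has come further on each path? C5-C6 is further along than C8-O1 at the transition state of the endo para path, and at the transition state of the endo meta path, C8-C6 is further along than C5-O1. At the transition state of the exo meta path, C5-O1 is less advanced than C8-C6, and at the transition state of the exo para path, C5-C6 is further along than C8-O1.

What about the two sides of each reaction? The endo para path comes to a reaction energy of -6.5 kcal/mol in electronic energy between the separate, relaxed molecules of the two sides at ωB97M-V/def2-TZVP//B3LYP-D3(BJ)/def2-SVP in the gas phase on the endo para path. The endo meta path has a reaction energy of -6.9 kcal/mol in electronic energy between the separate, relaxed molecules of the two sides at ωB97M-V/def2-TZVP//B3LYP-D3(BJ)/def2-SVP in the gas phase on the endo meta path. The exo meta path shows a reaction energy of -7.9 kcal/mol in electronic energy between the separate, relaxed molecules of the two sides at ωB97M-V/def2-TZVP//B3LYP-D3(BJ)/def2-SVP in the gas phase on the exo meta path. The exo para path has a reaction energy of -7.5 kcal/mol in electronic energy between the separate, relaxed molecules of the two sides at ωB97M-V/def2-TZVP//B3LYP-D3(BJ)/def2-SVP in the gas phase on the exo para path.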